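`[cH:3]1ccc[c:8]([Br:7])[c:5]1-[c:9]1[cH:6]c2c(cc(cc2)N(C)C)n[c:1]1[NH2:2]`
`c1[o:15][c:10](-[c:14]2[c:16](O[CH3:12])c3cccc(CC)c3c[cH:11]2)[c:13](COC)c1C`
`c1(ccccc1C([c:17]1[c:22]([cH:23]cc(Cl)c1)-[n:24]1[cH:19]cn[c:20]1[CH2:21]N(C)C)=O)Cl`

A quinoline ring and a benzene ring, joined by the single bond C5-C9, make up `[cH:3]1ccc[c:8]([Br:7])[c:5]1-[c:9]1[cH:6]c2c(cc(cc2)N(C)C)n[c:1]1[NH2:2]`, case A, and the quinoline also carries a dimethylamino group out on its carbocyclic ring. Each shows a turn about the bond linking two aromatic rings, through the plane. Around C5-C9 of case A, C3 bears a hydrogen, C8 bears a bromine, C6 bears a hydrogen and C1 bears an amino group. Behind both energies and geometries stands a neural network potential, OrbMol v2. Now take a naphthalene ring and a furan ring, joined by the single bond C14-C10, in `c1[o:15][c:10](-[c:14]2[c:16](O[CH3:12])c3cccc(CC)c3c[cH:11]2)[c:13](COC)c1C`, case B, where the naphthalene also holds an ethyl group on its other ring. Next to the axis of case B, C13 bears a methylene carbon, O15 is bare, C16 bears a methoxy group and C11 bears a hydrogen. That methylene carbon belongs to a methoxymethyl group, and a methyl group sits further along the furan. Last comes an imidazole ring bonded through its nitrogen to a benzene ring by N24-C22, in `c1(ccccc1C([c:17]1[c:22]([cH:23]cc(Cl)c1)-[n:24]1[cH:19]cn[c:20]1[CH2:21]N(C)C)=O)Cl`, case C. Next to the axis of case C, C17 bears an acyl carbon, C23 bears a hydrogen, C20 bears a methylene carbon and C19 bears a hydrogen. The acyl carbon is a ketone carbon leading on to a chlorophenyl ring, the methylene carbon holds a dimethylamino group, and a chlorine sits on the benzene ring as well.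

You asked the question in a single line: how do the barriers rank? Before the answer, follow the edges of each pair of rings as they swing past each other. Going through the plane brings C8 of case A past C6 and C3 past C1, and C1-N2 of case A turns as well on the way. The angle between the two ring planes of case A reads 6° at the transition state, against about 70° at the start and about 80° at the end. Going through the plane brings C16 of case B past O15 and C11 past C13. The twist about C14-C10 of case B is about 45° at the start, 5° in the transition structure and about 70° at the end. Going through the plane brings C20 of case C past C23 and C19 past C17. The angle between the two ring planes of case C goes from about 65° at the start to 3° in the transition structure and to about 65° at the end. A single way over the top was computed in each molecule, and more may exist. Where C8 of case A passes C6, Br7···H6 closes to 2.35 Å at the saddle. On the edge where C16 of case B faces O15, the closest contact at the saddle point is H12···O15 at 2.54 Å. The potential approximates ωB97M-V with def2-TZVPD. Where C20 of case C passes C23, H21···H23 closes to 1.98 Å in the transition structure.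

Now for the answer itself. The measure is gas-phase electronic energy, from the starting form. The computation returns a 17.9 kcal/mol barrier for case A. It also gives a saddle point 4.4 kcal/mol above the start for case B and an 11.0 kcal/mol barrier for case C. A single starting conformer stands behind each barrier. The end minus the start of case A comes to 0.0 kcal/mol, and the two count as level. The end of case B lies at 0.8 kcal/mol against the start, which counts as level. End minus start of case C comes to 0.6 kcal/mol, and the two count as level. From the lowest barrier to the highest the order is case B, case C, case A. Keep one caution in mind when you read that order: look again at the dimethylamino group of case A, the ethyl group of case B and the chlorine on the benzene ring of case C. The molecules differ in more than the groups next to the axis.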